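A: Start from the reactant as drawn, `C/[CH:4]=[CH:8]/[CH2:2][CH2:7]/[CH:9]=[CH:5]/c1cccnc1`. It holds two alkenes, C4-C8 and C9-C5, joined through the methylene pair C2 and C7. C4 carries a methyl group. C5 carries the pyridyl ring, attached through a ring carbon.

B: And the product?

A: `C[C@@H:4]([CH:8]=[CH2:2])[C@@H:5](c1cccnc1)[CH:9]=[CH2:7]`. C4 and C5 are now bonded to each other, each still holding its own substituent, and both are stereocentres. C2 and C7 have become terminal methylene ends of two vinyl groups.

B: Then list the bond changes.

A: C4-C5 forms. C2-C7 breaks. C8-C2 rises to a double bond, and so does C7-C9. C4-C8 drops to a single bond, and so does C9-C5. At the saddle point the reacting atoms form a ring of six atoms, in a chair shape.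

B: The pyridyl ring is next to the C9-C5 double bond in the reactant, and in the product it stands on a saturated carbon. What does the step cost, and how far does that cost depend on the level chosen for the energy?

A: The convention comes before any number: what follows is electronic energy at B3LYP-D3(BJ)/def2-SVP in the gas phase wherever nothing else is named, with each barrier counted from the reactant at its lowest located minimum. The saddle point and the minima on both sides were optimised there, and every other level is a single point on those structures.

B: Begin with the shifts. What does the dispersion term do to the barrier?

A: According to the calculation, at B3LYP-D3(BJ)/def2-SVP, in electronic energy, the D3(BJ) dispersion term lowers the barrier, counted from the reactant at its lowest located minimum, by 6.3 kcal/mol.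

B: And the other level, with its different basis set?

A: There, set against B3LYP-D3(BJ)/def2-SVP, M06-2X/def2-TZVP//B3LYP-D3(BJ)/def2-SVP raises the barrier, counted from the reactant at its lowest located minimum, by 3.7 kcal/mol, both in electronic energy in the gas phase.

B: Now the barriers themselves, in the same order of levels.

A: For this chair saddle point, keeping the structures of the saddle point and of the minima on both sides as B3LYP-D3(BJ)/def2-SVP gave them, the barrier in electronic energy above the reactant at its lowest located minimum in the gas phase is 33.7 kcal/mol at B3LYP-D3(BJ)/def2-SVP, 40.0 kcal/mol at B3LYP/def2-SVP and 37.4 kcal/mol at M06-2X/def2-TZVP.

B: What of the reaction energy, starting at the level of the geometries?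

A: The computed structures yield a reaction energy in electronic energy between the separate, relaxed molecules of the two sides at B3LYP-D3(BJ)/def2-SVP in the gas phase that comes to 8.0 kcal/mol.

B: With the dispersion term taken away?

A: That single point yields a reaction energy in electronic energy between the separate, relaxed molecules of the two sides at B3LYP/def2-SVP//B3LYP-D3(BJ)/def2-SVP in the gas phase that comes to 11.8 kcal/mol.

B: And at the remaining level?

A: The last single point has a reaction energy in electronic energy between the separate, relaxed molecules of the two sides at M06-2X/def2-TZVP//B3LYP-D3(BJ)/def2-SVP in the gas phase that comes to 6.2 kcal/mol.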